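`C[c:4]1[n:8][n:2](-c2ccc(Cl)cc2)[c:9](=O)[o:6]1>>C[C:4]#[N+:8][N-:2]c1ccc(Cl)cc1.O=[C:9]=[O:6]`

`COC(=O)C[n:2]1[n:8][c:4](C)[o:6][c:9]1=O>>COC(=O)C[N-:2][N+:8]#[C:4]C.O=[C:9]=[O:6]`

The two reactions shown share their class: either one, taken from left to right as drawn, is a loss of carbon dioxide from a 1,3,4-oxadiazol-2(3H)-one to a nitrile imine.

In the 4-chlorophenyl member and the (methoxycarbonyl)methyl member alike, the left-hand side is one molecule with a five-membered ring, closed through C4, N8, N2, C9 and O6, with a methyl group on C4 and an exocyclic oxygen on C9. The right-hand side of each holds two molecules: an open chain running from C4 through N8 to N2, and carbon dioxide, built from C9, O6 and the exocyclic oxygen. C4-O6 and N2-C9 break, and these two losses open the ring. No pair of atoms is newly joined on the right-hand side. C4-N8 is drawn there as a triple bond, with a formal positive charge on N8 and a formal negative charge on N2, and C9-O6 rises to a double bond. The one group changed is the substituent on N2, an atom whose bond to C9 breaks; it stands on N2 on both sides. In the 4-chlorophenyl member a benzene ring carbon is bonded to N2, with the chlorine at the para position of that ring. In the (methoxycarbonyl)methyl member a methylene carbon is bonded to N2, and the ester group stands beyond that carbon.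

At neither level is a structure relaxed again: reactants and products stand as optimised at B3LYP-D3(BJ)/def2-SVP; the four reaction energies are electronic energies, computed for the gas phase; two reaction energies within 1.0 kcal/mol of each other are too close to call; otherwise the more negative one is named as the lower; either member's reaction energy is a difference between the separate, relaxed molecules of the two sides: right-hand side less left-hand side. The 4-chlorophenyl member's reaction energy at B3LYP-D3(BJ)/def2-SVP amounts to 44.4 kcal/mol, the (methoxycarbonyl)methyl member's to 48.3 kcal/mol; the two differ by 3.9 kcal/mol, with the 4-chlorophenyl member the lower. Taken at ωB97M-V/def2-TZVP, the reaction energy is 48.9 kcal/mol in the 4-chlorophenyl member's case and 52.2 kcal/mol in the (methoxycarbonyl)methyl member's; the 4-chlorophenyl member's reaction energy is the lower of the two, by 3.3 kcal/mol. The difference, the (methoxycarbonyl)methyl member's reaction energy less the 4-chlorophenyl member's, is what a formal exchange would cost or give: the (methoxycarbonyl)methyl member's reaction forwards together with the 4-chlorophenyl member's backwards. As the level changes, the 4-chlorophenyl member's reaction energy shifts by +4.5 kcal/mol, the (methoxycarbonyl)methyl member's by +3.9 kcal/mol; with its sign, the difference is +3.9 kcal/mol before and +3.3 kcal/mol after the change, 0.6 kcal/mol apart. The count for this class covers 86 pairs built from 41 reactions: by size, reaction energies shift by 4.2 kcal/mol in the median and differences change by 0.2 kcal/mol; eight in ten differences change by no more than 0.6 kcal/mol; a lower member can be named at B3LYP-D3(BJ)/def2-SVP in 49 pairs: at ωB97M-V/def2-TZVP the same member is lower in 49, the other in none, and the call is too close in none; that count includes this pair. If the pair is a new one of this class, the difference at ωB97M-V/def2-TZVP can be put equal to the one at B3LYP-D3(BJ)/def2-SVP, a rule that is off by 0.6 kcal/mol or less eight times out of ten; the ranking is kept in 49 of 49 ranked pairs; for a single reaction energy the median shift is 4.2 kcal/mol, two times the difference's 0.2 kcal/mol or more; agreement between the two settings is counted; the accuracy of either level is a separate matter. The rule, applied to this pair, misses by 0.6 kcal/mol, within the 0.6 kcal/mol allowed; the ranking is the same both times: the 4-chlorophenyl member lies lower at B3LYP-D3(BJ)/def2-SVP and at ωB97M-V/def2-TZVP.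

How often such an estimate holds was counted on some computed cases of the class; for further cases it may hold less often.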